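How close can one get to this transition state from the structures alone, and in which direction does such a forecast miss?

Let us begin with what the forecaster could see, and what it could not. It had the drawn reaction, the bonds that change, the level and the medium. It had no number of the calculation in front of it. The reaction is this: `COC(=O)[C:2]1=[CH:5][C@@H:3]2[C:4](=O)[O:11][C@H:1]1[C:7](CO)=[CH:8]2>>COC(=O)[c:2]1[cH:5][cH:3][cH:8][c:7](CO)[cH:1]1.O=[C:4]=[O:11]`. The step drawn here, read from left to right, is a retro-Diels-Alder loss of carbon dioxide from the bicyclic adduct of a 2-pyrone and an alkyne.

Read the drawing with me. Six carbons make up the ring that remains: C1, C2, C5, C3, C8 and C7. C2 carries the ester group, C7 carries the hydroxymethyl group, and the drawn double bonds join C2 to C5 and C7 to C8. Linking C1 and C3 is a bridge of two atoms: O11 is bonded to C1, C4 is bonded to C3, and C4 is the carbonyl carbon joined to O11. Two bonds break, C3-C4 and C1-O11, and the bridge leaves as carbon dioxide. What remains is a benzene ring with the ester group and the hydroxymethyl group on it. All of this anyone can read off the drawing. What the drawing leaves open is the height of the barrier, the lengths of the two bonds at the transition state and the look of that state.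

The forecaster reasoned from the products. It expected a strongly exothermic step, since a benzene ring and a very stable small molecule would form. The forecaster reasoned that this driving force should ease the barrier. The forecaster thought that the carbon-oxygen bond would be the weaker and more polar of the two. It reasoned that the growing carbonyl character at C4 would assist that cleavage. So the forecaster expected the carbon-oxygen distance at the transition state to be noticeably the longer one. The forecaster pictured both bonds as stretched well beyond their normal lengths and not yet severed. It reasoned that so exothermic a step should not have a late transition state. The forecaster judged that the transition state would be central rather than early.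

Now to the calculation, and to the energies. Throughout, the level is ωB97M-V/def2-TZVP//B3LYP-D3(BJ)/def2-SVP in the gas phase and the energies are given in electronic energy, unless something else is named; a barrier is counted from the minimum at the reactant end of the path. The calculation gives a 19.6 kcal/mol barrier in electronic energy above the minimum at the reactant end of the path at ωB97M-V/def2-TZVP//B3LYP-D3(BJ)/def2-SVP in the gas phase. The blind forecast of 24.0 kcal/mol for the barrier in electronic energy above the minimum at the reactant end of the path at ωB97M-V/def2-TZVP//B3LYP-D3(BJ)/def2-SVP in the gas phase lies 4.4 kcal/mol over the calculated value. The whole step comes with a reaction energy in electronic energy between the minima at the two ends of the path at ωB97M-V/def2-TZVP//B3LYP-D3(BJ)/def2-SVP in the gas phase that comes to -47.4 kcal/mol.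

Next come the two bonds of the bridge. The bond from C3 to the carbonyl carbon has a C3-C4 distance of 1.55 Å at the reactant end of the path and a C3-C4 distance of 1.77 Å at the transition state. The forecast of 2.02 Å for C3-C4 is 0.25 Å longer than the calculated value. The carbon-oxygen bond, taken at the same two points on the path, has a C1-O11 distance of 1.46 Å at the reactant end of the path and a C1-O11 distance of 1.91 Å at the transition state. The forecast of 2.15 Å for C1-O11 is 0.24 Å longer than the calculated value.

That leaves the look of the transition state, and here the electrons help. For this question, by bond order is meant the Wiberg bond order in the IAO basis, by charge the IAO charge, at B3LYP-D3(BJ)/def2-SVP. In the ring, the two bonds drawn double in the reactant stand at a C5-C2 bond order of 1.61 at the transition state and a C8-C7 bond order of 1.68. The two ring bonds at C1 show a C2-C1 bond order of 1.14 and a C1-C7 bond order of 1.14. The two ring bonds at C3 show a C3-C5 bond order of 1.13 and a C3-C8 bond order of 1.10. The departing bridge itself has an O11-C4 bond order of 1.41.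

Then the two bonds that break. The bond order of C3-C4 at the transition state, 0.63, is larger than that of C1-O11, 0.46. C3-C4 has covered 30% of the way to its product bond order at the transition state, and C1-O11 has covered 49% of the way to its product bond order. The pair shows a synchronicity of 0.77 at the transition state. On average the two breaking bonds stand at 39% of their change in bond order at the transition state. Along the path the bonds change in one stage. The blind forecast that the transition state would be central does not hold: the transition state is early.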